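On seeing the structures, the forecaster thought of a dipole adding across a triple bond in one event, with no intermediate expected. What can be read off the drawing comes next. Partner A is `C=CC[N+:5](=[CH2:8])[O-:9]`, which bears N5, C8 and O9, and partner B is `[CH:3]#[C:2]CC`, which bears C2 and C3. The labelled reaction is `C=CC[N+:5](=[CH2:8])[O-:9].CC[C:2]#[CH:3]>>C=CC[N:5]1[CH2:8][CH:3]=[C:2](CC)[O:9]1`. Two bonds form: C8-C3 forms at the unsubstituted end of the alkyne, and O9-C2 forms at the carbon that carries the ethyl group. The product `C=CCN1CC=C(CC)O1` holds a ring of five atoms.

How high should the climb be? The forecaster reasoned that neither partner is strongly electron-rich or electron-poor, so the orbital gap should be moderate. It reasoned that the barrier should therefore be mid-range for a cycloaddition. How long should the two new bonds be at the saddle point? The forecaster argued that the carbon-carbon contact should be the tighter one, and it reasoned that the oxygen end would trail. Where along the path should the saddle point lie? The forecaster judged that both contacts would still be long and that the alkyne would be bent only somewhat, so it expected a central transition state.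

Now the calculation. The first thing that has to be known is the geometry of the reacting ring of five atoms. The optimised saddle point has C8-C3 measuring 2.19 Å at the transition state. The forecast of 2.20 Å for C8-C3 came out 0.01 Å too long, which counts as a hit. What of the oxygen end? There the same structure shows O9-C2 measuring 2.19 Å. On this second distance, the forecast of 2.36 Å for O9-C2 came out 0.17 Å too long. For scale, the finished ring has C8-C3 measuring 1.51 Å at the product end of the path and O9-C2 measuring 1.37 Å.

Lengths say nothing by themselves about the cost, and a cost needs a convention. Here it is: what follows is electronic energy at ωB97M-V/def2-TZVP on geometries from B3LYP-D3(BJ)/def2-SVP in the gas phase wherever nothing else is named, with each barrier counted from the complex of the two partners. What do the partners pay to reach their shapes at the saddle point? The analysis assigns 12.2 kcal/mol of electronic energy to distort partner A into its transition-state shape at B3LYP-D3(BJ)/def2-SVP in the gas phase. For the alkyne it assigns 9.1 kcal/mol of electronic energy to distort partner B into its transition-state shape at B3LYP-D3(BJ)/def2-SVP in the gas phase. Set against these stands an electronic interaction energy of -14.1 kcal/mol between the two distorted partners at the transition state at B3LYP-D3(BJ)/def2-SVP in the gas phase. Which orbital pairing lies closer? In the computed orbital energies, the gap from the HOMO of partner A to the LUMO of partner B at B3LYP-D3(BJ)/def2-SVP, 7.1 eV, is larger than the gap from the HOMO of partner B to the LUMO of partner A at B3LYP-D3(BJ)/def2-SVP, 6.6 eV. The climb itself comes out as a barrier of 16.7 kcal/mol in electronic energy above the complex of the two partners at ωB97M-V/def2-TZVP//B3LYP-D3(BJ)/def2-SVP in the gas phase. As to the height, the blind forecast of 17.5 kcal/mol for the barrier in electronic energy above the complex of the two partners at ωB97M-V/def2-TZVP//B3LYP-D3(BJ)/def2-SVP in the gas phase came out 0.8 kcal/mol too high, which counts as a hit. Beyond the saddle point the calculation finds a reaction energy in electronic energy between the minima at the two ends of the path at ωB97M-V/def2-TZVP//B3LYP-D3(BJ)/def2-SVP in the gas phase that comes to -48.2 kcal/mol.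

The remaining question is how far the bonding has moved at the saddle point, and that needs a definition too: bond orders are Wiberg bond orders in the IAO basis and charges are IAO charges, at B3LYP-D3(BJ)/def2-SVP. By that measure C8-C3 has made 34% of its change in bond order at the transition state, and O9-C2 has made 26% of its change in bond order. On average the two forming bonds stand at 30% of their change in bond order. The old multiple bonds can be asked the same thing: the alkyne keeps a C3-C2 bond order of 2.51, and the dipole shows a C8-N5 bond order of 1.40. Concerning the place of the saddle point on the path, the blind forecast that the transition state would be central does not hold: the transition state is early.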